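Notes to self on this step. The forecaster saw the structures, the bonds that change, the level and the medium. What it could not see: any energy, any length, any bond order from the calculation.

The reaction as drawn: `C[S@+]([O-])c1nc2ccc(Cl)cc2n[c:1]1[Cl:7].c1ccc[n-:3]1>>C[S@+]([O-])c1nc2ccc(Cl)cc2n[c:1]1-[n:3]1cccc1.[Cl-:7]`.

What happens here is an attack by an anionic nucleophile at an aromatic carbon that bears a halogen.

Reading the drawing: C1 carries Cl7 and belongs to a six-membered ring with two ring nitrogens. One ring neighbour of C1 is a nitrogen, and the other is the ring carbon that bears the sulfinyl group. That ring is fused to a benzene ring with a second chlorine on it. The pyrrolide is a five-membered ring with the negative formal charge on N3. C1-N3 forms and C1-Cl7 breaks, so chloride leaves and N3 ends up bonded to C1.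

The forecaster judged C1 strongly activated. It reasoned that the adjacent ring nitrogen could take up negative charge and that the neighbouring sulfinyl group would withdraw electrons. The forecaster argued that contacts between the anion and the ring would be partly given up at the transition state. It also reasoned that the delocalised charge of the pyrrolide had to be localised into a new bond. The forecaster concluded that some barrier would remain. The forecaster thought that the strong activation and the gas phase would limit it. For the geometry, the forecaster reasoned that a stabilised nucleophile and an exothermic loss of chloride would mean substantial bond formation at the saddle point, but it mistook the effect of exothermicity, which by Hammond's postulate favours an earlier saddle point. It expected C1-N3 to be well advanced but unfinished. It expected C1-Cl7 to be moderately stretched.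

Now the calculation.

The origin of both geometries and energies is a neural network potential, OrbMol v2.

Barriers start from the complex of the two partners, as gas-phase free energy (low modes treated after Grimme, at 298 K and 1 atm).

How high is the climb? The computation returns a barrier of 5.7 kcal/mol. The blind forecast of 10.0 kcal/mol for the barrier lies 4.3 kcal/mol over the calculated value. The start is one located arrangement of the partners, in one conformer, which need not be the lowest.

For the step as a whole, the computed figure is a -29.1 kcal/mol reaction energy, between the path's two minima, with the products still together as one complex.

Next come the charges and the bonds at the transition state. GFN2-xTB provided charges and Wiberg bond orders. The pyrrolide has given up electron density at the saddle point, and the substrate has taken up electron density at the saddle point.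

Take the bond to N3 next. The optimised saddle point has C1-N3 with a bond order of 0.33 at the saddle. The product shows C1-N3 at 1.41 Å at the product end of the path, and the saddle point shows a C1-N3 separation of 2.08 Å at the transition state. The guess of 1.85 Å for C1-N3 is 0.23 Å shorter than the calculated value.

Now the bond to Cl7. Here the saddle point has C1-Cl7 with a bond order of 0.93. The reactant shows C1-Cl7 measuring 1.73 Å at the reactant end of the path, and the saddle point shows C1-Cl7 measuring 1.76 Å at the transition state. The forecast of 2.05 Å for C1-Cl7 is 0.29 Å longer than the calculated value. The potential imitates ωB97M-V with def2-TZVPD. The energy of the saddle point was lowered by three tenths of a kcal/mol, a shift fitted to DFT on related steps.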